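Notes to self on the allyl cyanate shift, `Clc1ccccc1[C@@H:5]([CH:6]=[CH2:2])[O:8][C:7]#[N:3]>>Clc1ccccc1/[CH:5]=[CH:6]/[CH2:2][N:3]=[C:7]=[O:8]`. Start with what sits where. C5 is the carbon that carries three things: the ring with the chlorine next to the point of attachment, the vinyl group through C6, and the cyanate group through O8. C6 is doubly bonded to C2, which is a plain methylene end. In the cyanate group O8 is singly bonded to C7, and C7 is triply bonded to N3. In the product `[O:8]=[C:7]=[N:3][CH2:2]/[CH:6]=[CH:5]/c1ccccc1Cl` the nitrogen sits on C2 and the oxygen is the outer atom of an isocyanate group.

Bookkeeping of the bonds as drawn. N3-C2 forms. O8-C5 breaks. C5-C6 rises to a double bond, and C6-C2 drops to a single bond. In the migrating unit C7-O8 rises to a double bond, while the triple bond N3-C7 is drawn double in the product. The reacting atoms C5, C6, C2, N3, C7 and O8 make a ring of six atoms at the transition state.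

What would one expect from the structures alone? The forecaster pictured the electrons going round that ring in a single event with no intermediate, so it expected one pass through one transition state. On timing, the forecaster reasoned that the aryl ring on C5 should help the carbon-oxygen bond let go by taking up developing positive character. It also thought that the straight cyano-like end would have to bend toward the unsubstituted C2. Breaking was therefore expected to run ahead of making. The forecaster judged the isocyanate with its newly conjugated alkene to be considerably more stable than the cyanate, so the transition state should look like the reactant. For the barrier, the forecaster assumed that shifts of this type go readily and that the benzylic carbon should bring the height down further.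

Now the calculation. Conventions for everything below: barriers are counted from the minimum at the reactant end of the path; unless something else is named they are given in electronic energy, in the gas phase, at B3LYP-D3(BJ)/def2-SVP. Also, by bond order is meant the Wiberg bond order in the IAO basis, by charge the IAO charge.

Walking from the reactant end, the thing to watch near the top of the climb is how the two ends of the ring stand against each other: at 25% of the stretch of the path in which the bonds change the electronic energy at B3LYP-D3(BJ)/def2-SVP in the gas phase is 10.3 kcal/mol above the minimum at the reactant end of the path, with N3-C2 at 2.74 Å (bond order 0.08), O8-C5 at 1.91 Å (0.44). For the location of the saddle point, the transition state lies at 30% of the stretch of the path in which the bonds change. The blind forecast that the transition state would be early holds: judged by how far the bond changes have come, the transition state is early.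

The top of the path corresponds to a barrier of 10.4 kcal/mol in electronic energy above the minimum at the reactant end of the path at B3LYP-D3(BJ)/def2-SVP in the gas phase. A single point with the second functional on the same geometry gives a barrier of 15.9 kcal/mol in electronic energy above the minimum at the reactant end of the path at ωB97M-V/def2-TZVP//B3LYP-D3(BJ)/def2-SVP in the gas phase. Regarding the height: the blind forecast of 22.0 kcal/mol for the barrier in electronic energy above the minimum at the reactant end of the path at B3LYP-D3(BJ)/def2-SVP in the gas phase was 11.6 kcal/mol too high.

Next, look at the product end, where nitrogen has settled on the methylene carbon and oxygen has left the benzylic one: at 98% of the stretch of the path in which the bonds change the electronic energy at B3LYP-D3(BJ)/def2-SVP in the gas phase is 18.7 kcal/mol below the minimum at the reactant end of the path, with N3-C2 at 1.53 Å (bond order 0.88), O8-C5 at 2.69 Å (0.01).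

How do the two sigma bonds share out the stretch in between? The midpoint markers help here: O8-C5 is half changed at 26% of the stretch of the path in which the bonds change, and N3-C2 is half changed at 68% of that stretch. As to the sequence, the blind forecast that O8-C5 would change before N3-C2 along the path holds: along the path O8-C5 changes before N3-C2. And for the number of stages, the forecast that the path would run in one stage holds: along the path the bonds change in one stage.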